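The question: given the step `O1[C@]2([C@H]([C@@H](C(C#N)=C1N)c1ccc(-c3sccc3)cc1)[CH2:4][N:5](CC)CC2)OC.[N:3]1(C(=O)c2ccccc2C1=O)[O:2]>>c1cc(ccc1[C@H]1[C@H]2[C@](OC(=C1C#N)N)(CC[N:5](CC)[CH:4]2)OC)-c1sccc1.c1cccc2C(=O)[N:3](C(c12)=O)[OH:2]`, how high is its barrier, and how long are the two bonds to H4 at the saddle?

On the left stands the substrate. Its amine nitrogen N5 carries an ethyl group and sits in a ring, and the ring carbon C4 is bonded to N5 and bears H4. Beside it stands the phthalimide oxyl, whose oxygen O2 sits on the imide nitrogen N3, between two carbonyl groups, and bears no hydrogen. On the right, the former H4 sits on O2 and C4 has lost it, so C4-H4 breaks and H4-O2 forms. Read left to right, the step is a hydrogen atom transfer to the phthalimide N-oxyl radical.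

The forecaster saw the structures, the bonds that change, the method and what was asked, but no number. The forecaster assumed that the lone pair on N5 lay roughly parallel to the breaking bond. The forecaster reasoned that this lone pair should weaken C4-H4 and stabilise the radical developing at C4. The forecaster argued that the same lone pair would donate electron density into the oxyl oxygen and give the transition state polar character. That polar assistance should lower the barrier. The forecaster reasoned that an intrinsic barrier should remain because the hydrogen would move between two heavy atoms and the stabilised radical would be only moderately reactive. The weak contacts binding the two partners would also have to be partly given up. The forecaster judged that the ring fusion beside C4 would add some hindrance. From these points the forecaster inferred one figure for the barrier.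

For the geometry, the forecaster expected the strengths of the breaking and forming bonds to be close and the step to be near thermoneutral, perhaps slightly exothermic. The forecaster reasoned that the transition state should then be close to symmetric. The forecaster thought H4 should sit nearer O2 than C4 because the oxygen-hydrogen bond would be intrinsically shorter. The forecaster reasoned that a slight exothermic bias should leave C4-H4 only moderately stretched. The forecaster concluded with one length for each of the two bonds.

Now the calculation. Numbers mean gas-phase electronic energy, measured from the complex of both partners. The origin of the geometries and energies is OrbMol v2, a neural network potential. The potential aims to copy ωB97M-V/def2-TZVPD. A small network taught on like steps at the potential's target DFT level adjusted the electronic energies and left the geometries unchanged.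

On the height of the step, the calculation arrives at an activation barrier of 14.7 kcal/mol. The blind guess of 10.0 kcal/mol for the barrier lies 4.7 kcal/mol under the calculated value. Alongside it stands a 3.9 kcal/mol reaction energy from the first minimum to the last, with the products still together as one complex. At this level, from complex to complex, the step comes out more uphill than the forecaster's guess of near thermoneutral or slightly exothermic. Just one starting arrangement and conformer of the partners was followed.

Two neighbouring bonds come next. The ring bond shows an N5-C4 separation of 1.46 Å at the start of the path, N5-C4 measuring 1.40 Å in the transition structure and N5-C4 measuring 1.38 Å at the product end. The oxyl's bond from nitrogen to oxygen shows N3-O2 at 1.25 Å at the path's start, N3-O2 measuring 1.32 Å in the transition structure and N3-O2 measuring 1.36 Å in the path's last minimum.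

The bond being broken has a C4-H4 separation of 1.10 Å at the start of the path and C4-H4 measuring 1.24 Å at the transition state. The forecast of 1.30 Å for C4-H4 is 0.06 Å longer than the calculated value. The new bond to oxygen has an H4-O2 distance of 1.00 Å at the product end of the path and H4-O2 measuring 1.37 Å in the transition structure. The guess of 1.22 Å for H4-O2 is 0.15 Å shorter than the calculated value. Zero-point energy is left out of the electronic energies, while a hydrogen moves in this step.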